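A: Here is the step as drawn: `[CH2:5](Sc1nc2c([nH]nc2C(C)C)c(NCc2ccc(cc2)-c2ncccc2)n1)[CH:4]=[CH2:7].c12C([N:1]([O:2])C(c1cccc2)=O)=O>>[CH:5](Sc1nc2c(n[nH]c2c(n1)NCc1ccc(-c2ccccn2)cc1)C(C)C)[CH:4]=[CH2:7].c12ccccc1C(=O)[N:1]([OH:2])C2=O`. On the left stand two partners. In the substrate, a sulfur on the ring carbon between two ring nitrogens is bonded to C5. C5 carries H5 and is joined to C4, and C4 is double-bonded to C7. In the phthalimide oxyl, O2 is the radical oxygen on N1.

B: What changes between the two sides of the drawing?

A: C5-H5 breaks and H5-O2 forms. On the right, C5 is the radical carbon and O2 carries the former H5.

Read left to right, the step is a hydrogen atom transfer to the phthalimide N-oxyl radical.

B: Take the structures alone. What would a chemist expect from them?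

A: The forecaster had the drawings, the bonds that change, the method and the questions, but no number. The forecaster reasoned that C5-H5 should be unusually weak because the radical developing at C5 would spread over C4 and C7. It argued that the lone pair on sulfur would add stabilisation.

B: And on the oxygen side?

A: The forecaster thought the new bond to O2 should be fairly strong because the electron-poor imide would make the oxyl a reactive, electrophilic radical. It expected charge to flow from the sulfur and allyl system toward the oxyl at the transition state, which would lower the barrier further.

B: Would anything work against that?

A: The forecaster reasoned that contacts between the two large partners might be lost as they adopt the geometry of the transfer. It also expected an intrinsic barrier because the stabilised radical should have to reorganise. The forecaster guessed a single barrier height from these competing effects.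

B: And the transition state?

A: The forecaster reasoned that a step releasing energy should have a somewhat early transition state. It expected C5-H5 to be stretched only moderately from its normal length. It expected the forming H5-O2 bond to remain slightly longer than C5-H5.

B: How high is the step, then?

A: Values are gas-phase electronic energy, counted from the partners' complex. Behind geometries and energies stands OrbMol v2, a neural network potential. The potential mimics ωB97M-V/def2-TZVPD. A small network taught on like steps at the potential's target DFT level adjusted the electronic energies and left the geometries unchanged. The computation finds a 23.8 kcal/mol barrier. The blind guess of 10.0 kcal/mol for the barrier lies 13.8 kcal/mol under the calculated value. A single conformer and arrangement of the partners was followed, and a lower one may exist.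

B: What do the bonds next to the moving hydrogen look like?

A: On the oxyl, the computed structures have N1-O2 at 1.25 Å at the start of the path, an N1-O2 distance of 1.32 Å in the transition state and an N1-O2 distance of 1.37 Å in the path's last minimum.

B: And the carbon chain of the substrate?

A: The optimised geometries show C4-C5 of length 1.50 Å in the path's first minimum, a C4-C5 distance of 1.47 Å in the transition structure and a C4-C5 distance of 1.40 Å at the product end. The neighbouring bond comes out with C7-C4 of length 1.32 Å at the start of the path, a C7-C4 distance of 1.33 Å in the transition state and a C7-C4 distance of 1.37 Å at the path's product end.

B: Now the two bonds to H5. What about the one on carbon?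

A: Here the computation shows C5-H5 measuring 1.09 Å at the path's reactant end and a C5-H5 distance of 1.28 Å at the saddle point. The forecast of 1.25 Å for C5-H5 is 0.03 Å shorter than the calculated value.

B: And the one on oxygen?

A: The computed geometries hold an H5-O2 distance of 0.97 Å at the path's end and an H5-O2 distance of 1.29 Å at the saddle point. The guess of 1.29 Å for H5-O2 is exactly the calculated value. Zero-point energy is not part of the electronic energies, and a hydrogen moves in this step.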